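The question: for the step `Clc1cccc([C:2]([CH:8]=[C:7]=[O:3])=[O:1])c1.C[C:4]#[C:5]C>>C[c:4]1[o:1][c:2](-c2cccc(Cl)c2)[cH:8][c:7](=[O:3])[c:5]1C`, which bonds change, in what sequence, and how high is the barrier?

On the acyl side, C2 carries a chlorinated phenyl ring and the carbonyl oxygen O1. Next to C2 stands C8 with its one hydrogen, and C8 is joined to the ketene carbon C7, which carries O3. In the alkyne, C4 and C5 each carry a methyl group. Two bonds form: O1-C4 and C7-C5. As drawn, C2-C8 rises to a double bond, while O1-C2 and C8-C7 each drop to a single bond and C4-C5 drops from a triple to a double bond. The product `Cc1oc(-c2cccc(Cl)c2)cc(=O)c1C` has a six-membered ring. The step drawn here, read from left to right, is a [4+2] cycloaddition of an alpha-oxoketene with an alkyne to a 4H-pyran-4-one.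

The forecaster judged C7 the most electrophilic site of the system, and it expected C7-C5 to form first. The forecaster thought the carbonyl oxygen O1 a poor nucleophile with a long way to swing in, and it expected O1-C4 to lag well behind. The forecaster reasoned that the transition state would be essentially the attack on C7, and it expected the closure at O1 in a later phase of the descent. It concluded that the path would run in two stages through one transition state. The forecaster pictured the lagging bond as still unformed and the alkyne as only partly bent at the transition state, and it judged that point central. The forecaster reasoned that a very reactive ketene and a large driving force would stand against the cost of distorting an unactivated alkyne.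

For the numbers that come next, energies are given in electronic energy at B3LYP-D3(BJ)/def2-SVP in the gas phase, unless something else is named, and a barrier is counted from the complex of the two partners. By bond order is meant the Wiberg bond order in the IAO basis.

Take the atom pairs O1-C4 and C7-C5 along the path: at 2% of the stretch of the path in which the bonds change the electronic energy at B3LYP-D3(BJ)/def2-SVP in the gas phase is 13.2 kcal/mol above the complex of the two partners, with O1-C4 at 2.59 Å (bond order 0.02), C7-C5 at 2.44 Å (0.10).

Where does the transition state lie? The transition state lies at 35% of the stretch of the path in which the bonds change. The same two pairs, O1-C4 and C7-C5, are the ones to read at this saddle point: at 35% of the stretch of the path in which the bonds change the electronic energy at B3LYP-D3(BJ)/def2-SVP in the gas phase is 20.6 kcal/mol above the complex of the two partners, with O1-C4 at 2.40 Å (bond order 0.10), C7-C5 at 1.87 Å (0.48). On the position of this point, the blind forecast that the transition state would be central does not hold: the two forming bonds have made 28% of their change in bond order at the transition state, on average: by that measure (under 40% early, over 60% late) it is early; where it lies on the way, in per cent of the stretch, is another measure.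

The climb to this saddle point comes out as a 26.0 kcal/mol barrier in electronic energy above the complex of the two partners at ωB97M-V/def2-TZVP//B3LYP-D3(BJ)/def2-SVP in the gas phase, and beside it stands a 20.6 kcal/mol barrier in electronic energy above the complex of the two partners at B3LYP-D3(BJ)/def2-SVP in the gas phase. The blind forecast of 20.0 kcal/mol for the barrier in electronic energy above the complex of the two partners at B3LYP-D3(BJ)/def2-SVP in the gas phase came out 0.6 kcal/mol too low, which counts as a hit.

Do O1-C4 and C7-C5 change together or one after the other? The blind forecast that C7-C5 would change before O1-C4 along the path holds: along the path O1-C4 lags behind C7-C5. Taking the two bonds separately, C7-C5 reaches half of its change at 38% of the stretch of the path in which the bonds change, and O1-C4 reaches half of its change at 68% of that stretch. The shape of the path: the blind forecast that the path would run in two stages does not hold: along the path the bonds change in one stage.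

Finally, at 35% of the stretch of the path in which the bonds change the path is not yet at its end: the energy there lies 74.3 kcal/mol above the minimum at the product end of the path. The step has a reaction energy in electronic energy between the minima at the two ends of the path at B3LYP-D3(BJ)/def2-SVP in the gas phase that comes to -53.7 kcal/mol.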